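The forecaster could see the structures, the bonds that change, the level and the medium, and nothing that the calculation had produced: no energy and no distance. The step on the page runs `COC(OC)/[C:6]([CH3:4])=[CH:1]/[C:2](C)=[O:8]>>COC(OC)[C:6](=[CH2:4])/[CH:1]=[C:2](/C)[OH:8]`. The step drawn here, read from left to right, is a [1,5] sigmatropic shift of hydrogen from a methyl group, cis to the carbonyl group, to the oxygen of an enone or enal, giving a dienol.

Read the drawing from left to right. In the reactant C6 carries the dimethoxymethyl group and the methyl carbon C4, and a double bond joins it to C1. C1 is joined to C2, which bears a second methyl group and the carbonyl oxygen O8. H4 is one of the hydrogens on C4. H4-C4 breaks and H4-O8 forms. C4-C6 rises to a double bond, and C6-C1 drops to a single bond. C1-C2 rises to a double bond, and C2-O8 drops to a single bond. The dimethoxymethyl group and the methyl group on C2 appear in none of the bonds that change. The methyl group on C6 becomes a methylene end, and the ketone becomes a dienol.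

What would one expect from that drawing alone? The forecaster mistook the C4 methyl group, which is allylic, for an unactivated one, and so reasoned that a strong carbon-hydrogen bond would have to break. It reasoned that the shift would have no catalytic help. It judged that an enol would lie above the ketone and that the longer conjugation would pay back only part of the cost. It thought that this cost would push the barrier further up. The forecaster argued that the transition state should sit on the product side because the step would be uphill and the hydrogen would be moving to a more electronegative atom. It expected the carbon-hydrogen bond to be considerably stretched at that point. It expected the oxygen-hydrogen bond to be fairly short already. It guessed a figure for the barrier and a figure for each of the two distances. It concluded that the transition state would be late.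

Now the calculation. Energies are given in electronic energy at ωB97M-V/def2-TZVP//B3LYP-D3(BJ)/def2-SVP in the gas phase and a barrier is counted from the reactant at its lowest located minimum, unless something else is named. Start with the two ends of the step, where the calculation has a 6.3 kcal/mol reaction energy between the reactant and the product, each at its lowest located minimum, in electronic energy at ωB97M-V/def2-TZVP//B3LYP-D3(BJ)/def2-SVP in the gas phase. For the climb between them, the computed answer is a barrier of 30.1 kcal/mol above the reactant at its lowest located minimum, in electronic energy at ωB97M-V/def2-TZVP//B3LYP-D3(BJ)/def2-SVP in the gas phase. The blind forecast of 40.0 kcal/mol for the barrier in electronic energy above the reactant at its lowest located minimum at ωB97M-V/def2-TZVP//B3LYP-D3(BJ)/def2-SVP in the gas phase proved 9.9 kcal/mol too high.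

Next comes the shape of the route. The path has a single stage. The transition state has a single imaginary frequency of 1764i cm-1. H4-O8 makes up 54% of the stretching of the two forming and breaking bonds in the imaginary mode, and H4-C4 makes up 46% of the stretching of the two forming and breaking bonds in the imaginary mode.

The two distances come one at a time. On the oxygen side stands an H4-O8 distance of 0.97 Å at the product end of the path, and the transition state has an H4-O8 distance of 1.26 Å at the transition state. The forecast of 1.25 Å for H4-O8 proved 0.01 Å too short, which counts as a hit. On the carbon side the methyl group starts from an H4-C4 distance of 1.10 Å at the reactant end of the path, and the transition state has an H4-C4 distance of 1.38 Å at the transition state. The forecast of 1.40 Å for H4-C4 proved 0.02 Å too long, which counts as a hit.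

The electrons come next. Bond orders are Wiberg bond orders in the IAO basis and charges are IAO charges, at B3LYP-D3(BJ)/def2-SVP. The migrating hydrogen carries H4 with a charge of 0.15 e at the reactant end of the path, with H4 with a charge of 0.26 e at the transition state next. The carbon it leaves shows C4 with a charge of -0.40 e at the reactant end of the path, with C4 with a charge of -0.46 e at the transition state next. The oxygen it heads for shows O8 with a charge of -0.42 e at the reactant end of the path, with O8 with a charge of -0.44 e at the transition state next.

Then the bonds themselves, at the saddle point of the route. The two moving bonds stand at H4-O8 with a bond order of 0.41 and H4-C4 with a bond order of 0.44. Two of the chain bonds have C4-C6 with a bond order of 1.37 and C1-C2 with a bond order of 1.36. The other two have C6-C1 with a bond order of 1.39 and C2-O8 with a bond order of 1.42.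

How far have the two moving bonds come? H4-O8 stands at 50% of its change in bond order, and H4-C4 stands at 54% of its change in bond order. On average the two forming and breaking bonds stand at 52% of their change in bond order. The blind forecast that the transition state would be late does not hold: this is a central transition state.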